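The question is how high the barrier of this step is, and how that number moves with its starting point and its level of theory.

In `COC[N:3]=[N+:1]=[N-:5].c1coc(C[C:8]#[CH:6])n1>>COC[n:3]1[n:1][n:5][cH:6][c:8]1Cc1ncco1`, a methoxymethyl group sits on N3 of the azide and a methylene group that links to an oxazole ring sits on C8 of the alkyne, while C6 carries a hydrogen. The azide's end nitrogen N5 has no substituent. N3-C8 and N5-C6 are the two bonds that form. The product holds a new five-membered ring of three nitrogens and two carbons. As drawn, from left to right, this step is a 1,3-dipolar cycloaddition of an azide to an alkyne.

The forecaster reasoned that the saturated methylene keeps the oxazole out of conjugation with the triple bond. It reasoned that the alkyne would behave like an ordinary alkyl-substituted one. The oxygen near the azide should act mainly by mild inductive withdrawal. The forecaster expected such unactivated partners to react slowly. Repulsion between the methoxymethyl group and the methylene on C8 should push the barrier up a little. Two sigma bonds gained for two pi bonds should release a great deal of energy. The forecaster expected the new ring to add to that gain. The adjacent substituents should trim it slightly.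

A barrier needs a convention before it can be quoted. Unless something else is named, an energy here is an electronic energy at ωB97M-V/def2-TZVP on geometries from B3LYP-D3(BJ)/def2-SVP in the gas phase and a barrier is counted from the separated molecules. The calculation gives a barrier of 17.1 kcal/mol above the separated molecules, in electronic energy at ωB97M-V/def2-TZVP//B3LYP-D3(BJ)/def2-SVP in the gas phase. On the height of this climb, the blind forecast of 26.0 kcal/mol for the barrier in electronic energy above the separated molecules at ωB97M-V/def2-TZVP//B3LYP-D3(BJ)/def2-SVP in the gas phase turned out 8.9 kcal/mol too high.

The other starting point is the complex of the two partners. From that minimum the climb comes out as a barrier of 23.6 kcal/mol above the complex of the two partners, in electronic energy at ωB97M-V/def2-TZVP//B3LYP-D3(BJ)/def2-SVP in the gas phase.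

Turning to the level of theory, the barrier in electronic energy above the separated molecules in the gas phase, always with the saddle point and the minima on both sides as optimised at B3LYP-D3(BJ)/def2-SVP, comes to 10.5 kcal/mol at B3LYP-D3(BJ)/def2-SVP, 14.2 kcal/mol at M06-2X/6-31G(d), 10.5 kcal/mol at PBE0-D3(BJ)/def2-SVP, 16.2 kcal/mol at ωB97X-D/6-311+G(d,p) and 17.1 kcal/mol at ωB97M-V/def2-TZVP. Three shifts remain to be read. First, from B3LYP-D3(BJ)/def2-SVP to PBE0-D3(BJ)/def2-SVP//B3LYP-D3(BJ)/def2-SVP the barrier, counted from the separated molecules, moves by 0.0 kcal/mol: the two values count as about the same; both barriers are in electronic energy in the gas phase. Next, with B3LYP-D3(BJ)/def2-SVP as the reference, M06-2X/6-31G(d)//B3LYP-D3(BJ)/def2-SVP gives a barrier, counted from the separated molecules, that is 3.7 kcal/mol higher, in electronic energy in the gas phase. Last, with B3LYP-D3(BJ)/def2-SVP as the reference, ωB97X-D/6-311+G(d,p)//B3LYP-D3(BJ)/def2-SVP gives a barrier, counted from the separated molecules, that is 5.7 kcal/mol higher, in electronic energy in the gas phase.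

The step ends in a reaction energy that comes to -68.0 kcal/mol between the minima at the two ends of the path, in electronic energy at ωB97M-V/def2-TZVP//B3LYP-D3(BJ)/def2-SVP in the gas phase. The path also shows a reaction energy that comes to -66.6 kcal/mol between the minima at the two ends of the path, in electronic energy at B3LYP-D3(BJ)/def2-SVP in the gas phase. The two sides have a reaction energy that comes to -76.9 kcal/mol between the separate, relaxed molecules of the two sides, in electronic energy at ωB97M-V/def2-TZVP//B3LYP-D3(BJ)/def2-SVP in the gas phase. The blind forecast of -59.0 kcal/mol for the reaction energy in electronic energy between the separate, relaxed molecules of the two sides at ωB97M-V/def2-TZVP//B3LYP-D3(BJ)/def2-SVP in the gas phase turned out 17.9 kcal/mol too high.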